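`Clc1ccc([C@@H:8]([O:4][CH:6]=[CH2:2])[CH:1]=[CH2:5])cc1`

C8 carries a para-chlorophenyl ring, one hydrogen, a vinyl group and the ether oxygen O4 in the step `Clc1ccc([C@@H:8]([O:4][CH:6]=[CH2:2])[CH:1]=[CH2:5])cc1>>Clc1ccc(/[CH:8]=[CH:1]\[CH2:5][CH2:2][CH:6]=[O:4])cc1`. The step drawn here, read from left to right, is a Claisen-type [3,3]-sigmatropic rearrangement of an allyl vinyl or allyl aryl ether, sulfide or amine.

What is the reactant? It is `[CH2:2]=[CH:6][O:4][C@@H:8]([CH:1]=[CH2:5])c1ccc(Cl)cc1`, an ether with two different carbons on O4. On one side stands C6, a vinyl carbon with one hydrogen, double-bonded to the methylene end C2. On the other side stands C8, whose vinyl neighbour C1 also bears one hydrogen and is double-bonded to the methylene end C5. Read along the chain, the reacting atoms run C2, C6, O4, C8, C1, C5. C8 bears four different groups and is a stereocentre as drawn. The chlorine stands on the ring para to C8. C1, C2, C5 and C6 carry hydrogen alone beside their chain neighbours.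

Which bonds change? The two methylene ends are joined: C2-C5 forms. O4-C8 breaks. On the oxygen side, C2-C6 drops to a single bond and C6-O4 rises to a double bond. On the aryl side, C1-C5 drops to a single bond and C8-C1 rises to a double bond. At the saddle point, the six reacting atoms form a ring with the shape of a chair.

What is new in the product? It is `[O:4]=[CH:6][CH2:2][CH2:5]/[CH:1]=[CH:8]\c1ccc(Cl)cc1`, an aldehyde: C6 now bears O4 as its carbonyl oxygen, plus one hydrogen. C2 and C5 are methylene groups bonded to each other. C8 and C1 are the carbons of an alkene, with the aryl ring on C8 and the chain on C1, cis as drawn.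

Barriers from the reactant at its lowest located minimum, in electronic energy, in the gas phase, on geometries optimised at B3LYP-D3(BJ)/def2-SVP.

This step's barrier reads 27.5 kcal/mol at B3LYP/def2-SVP and 24.9 kcal/mol at B3LYP-D3(BJ)/def2-SVP, a move by -2.6 kcal/mol. The 2,091 steps of its class computed alike show -3.3 kcal/mol in the median for that change, eight of ten between -5.2 kcal/mol and -1.6 kcal/mol: this step lies inside that span. In eight of ten or more of these steps the class's median, added to the barrier at B3LYP/def2-SVP, gave the barrier at B3LYP-D3(BJ)/def2-SVP to within 1.9 kcal/mol: on a next step of the class computed alike allow for that much. Tried on this step: 24.2 kcal/mol expected, 24.9 kcal/mol found at B3LYP-D3(BJ)/def2-SVP: off by 0.7 kcal/mol, inside the allowance.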